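`CC(=O)N[c:3]1o[cH:2][cH:8][cH:1]1.C1COC([CH:7]=[O:4])O1`

An acetamido group sits on C3 of the furan ring, next to the ring oxygen. C2, on the other side of that oxygen, carries only hydrogen. The other molecule has a dioxolane ring on its carbonyl carbon C7, and O4 is the carbonyl oxygen.

Which bonds change? The step as drawn is `CC(=O)N[c:3]1o[cH:2][cH:8][cH:1]1.C1COC([CH:7]=[O:4])O1>>CC(=O)N[C@:3]12O[C@H:2]([CH:8]=[CH:1]1)[O:4][C@@H:7]2C1OCCO1`. Two bonds form, C3-C7 and C2-O4, and the reacting atoms close a ring of six atoms at the transition state. C1-C8 rises to a double bond. C3-C1 drops to a single bond, C8-C2 drops to a single bond, and C7-O4 drops to a single bond.

As drawn, from left to right, this step is a hetero-Diels-Alder reaction of a diene with a heterodienophile.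

What would one expect from these structures? The forecaster reasoned that the nitrogen lone pair of the acetamido group would feed the ring and, mistakenly, that this would make C3 nucleophilic, whereas such a donor makes the far end of the diene, C2, the nucleophilic one. It reasoned that the dioxolane ring would keep C7 electrophilic. The forecaster expected this supposed polar pairing to bring the barrier down relative to a plain furan cycloaddition. The forecaster reasoned that the furan ring would give up limited stabilization and that the strong carbonyl double bond would be traded for a carbon-oxygen single bond in a bridged framework. It concluded that the net gain should be limited and that the step should run modestly downhill in electronic energy.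

How high is the saddle point? Unless something else is named, barriers are counted from the separated molecules and given in electronic energy, in the gas phase, at ωB97M-V/def2-TZVP//B3LYP-D3(BJ)/def2-SVP. On that count the step has a 21.9 kcal/mol barrier above the separated molecules, in electronic energy at ωB97M-V/def2-TZVP//B3LYP-D3(BJ)/def2-SVP in the gas phase. The blind forecast of 17.0 kcal/mol for the barrier in electronic energy above the separated molecules at ωB97M-V/def2-TZVP//B3LYP-D3(BJ)/def2-SVP in the gas phase was 4.9 kcal/mol too low.

What does each kind of energy make of the same saddle point? Next comes a 23.9 kcal/mol barrier above the separated molecules, in electronic energy with zero-point energy at ωB97M-V/def2-TZVP//B3LYP-D3(BJ)/def2-SVP in the gas phase. The enthalpy of activation is the heat taken up at constant pressure in going from the starting point to the transition state. For this quantity the calculation has a 22.7 kcal/mol barrier above the separated molecules, in enthalpy at ωB97M-V/def2-TZVP//B3LYP-D3(BJ)/def2-SVP in the gas phase. Harmonic free energy gives a 39.4 kcal/mol barrier above the separated molecules, in free energy (harmonic, 1 atm) at ωB97M-V/def2-TZVP//B3LYP-D3(BJ)/def2-SVP in the gas phase. The treatment of low modes gives a 39.1 kcal/mol barrier above the separated molecules, in free energy (low modes after Grimme, 1 atm) at ωB97M-V/def2-TZVP//B3LYP-D3(BJ)/def2-SVP in the gas phase. The other standard state gives a 37.5 kcal/mol barrier above the separated molecules, in free energy (harmonic, 1 M) at ωB97M-V/def2-TZVP//B3LYP-D3(BJ)/def2-SVP in the gas phase and a 37.2 kcal/mol barrier above the separated molecules, in free energy (low modes after Grimme, 1 M) at ωB97M-V/def2-TZVP//B3LYP-D3(BJ)/def2-SVP in the gas phase.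

From where is the climb counted? So far the zero has been the separated molecules. The complex that the two partners form is a starting point of its own. From there the calculation has a 30.4 kcal/mol barrier above the complex of the two partners, in electronic energy at ωB97M-V/def2-TZVP//B3LYP-D3(BJ)/def2-SVP in the gas phase. Harmonic free energy gives a 34.7 kcal/mol barrier above the complex of the two partners, in free energy (harmonic, 1 atm) at ωB97M-V/def2-TZVP//B3LYP-D3(BJ)/def2-SVP in the gas phase. How far apart do the two zeros lie? Counted from the complex of the two partners the barrier in electronic energy at B3LYP-D3(BJ)/def2-SVP in the gas phase is 12.5 kcal/mol higher than counted from the separated molecules. One caution: in a basis of this size each partner borrows the other's basis functions once the two are close, which lowers the complex and the transition state by a few kcal/mol against the separated molecules (basis-set superposition).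

Where does the step lead? The step has a -2.8 kcal/mol reaction energy between the separate, relaxed molecules of the two sides, in electronic energy at ωB97M-V/def2-TZVP//B3LYP-D3(BJ)/def2-SVP in the gas phase. The blind forecast of -8.0 kcal/mol for the reaction energy in electronic energy between the separate, relaxed molecules of the two sides at ωB97M-V/def2-TZVP//B3LYP-D3(BJ)/def2-SVP in the gas phase was 5.2 kcal/mol too low. The path has a 7.8 kcal/mol reaction energy between the minima at the two ends of the path, in electronic energy at ωB97M-V/def2-TZVP//B3LYP-D3(BJ)/def2-SVP in the gas phase. It also shows a 16.0 kcal/mol reaction energy between the minima at the two ends of the path, in electronic energy at B3LYP-D3(BJ)/def2-SVP in the gas phase. The path computed for this step runs through the endo saddle point.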